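`Br[c:8]1o[cH:5][cH:4][cH:7]1.C[N:3]=[O:9]`

What changes in the cycloaddition of a furan with `CN=O` when the group on C8 of the furan is a bromo group in one reaction and an ethyl group in the other?

Let us begin with what both reactions share. The partner is the same, `C[N:3]=[O:9]`, and so is the furan ring, with C8 and C5 as the two ring carbons bonded to the ring oxygen. In both reactions two bonds form: C8-N3 and C5-O9. Along the way, C7-C4 rises to a double bond, C8-C7 and C4-C5 drop to single bonds, and N3-O9 drops to a single bond. In each member the reacting atoms form a ring of six atoms at the transition state, endo in shape.

One thing differs, the group on C8. The bromo member starts from `Br[c:8]1o[cH:5][cH:4][cH:7]1`, the ethyl member from `CC[c:8]1o[cH:5][cH:4][cH:7]1`. The group stands on a reacting atom: C8 receives the new bond to N3, and C5, the other reacting ring carbon, carries a hydrogen in both members.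

Two questions are open. Does the barrier move, and in which direction? And has the bond at the substituted carbon come equally far in both transition states?

For the energies, the level is ωB97M-V/def2-TZVP//B3LYP-D3(BJ)/def2-SVP in the gas phase and the energies are given in electronic energy, unless something else is named; a barrier is counted from the separated molecules. Now the barrier itself: the computed result is that going from the ethyl member to the bromo member raises the barrier in electronic energy above the separated molecules at ωB97M-V/def2-TZVP//B3LYP-D3(BJ)/def2-SVP in the gas phase by 1.7 kcal/mol, from 16.7 kcal/mol to 18.4 kcal/mol.

Next, look inside each transition state. Here by bond order is meant the Wiberg bond order in the IAO basis, at B3LYP-D3(BJ)/def2-SVP. The bond to ask about now is the one at the carbon that carries the group, C8-N3. In the calculation, the share of its change in bond order that C8-N3 has made at the transition state of the ethyl member, 75%, is smaller than that at the transition state of the bromo member, 81%.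

Which of the two new bonds has come further within each member? At the transition state of the bromo member, C5-O9 is less advanced than C8-N3, and at the transition state of the ethyl member, C5-O9 is less advanced than C8-N3.

For the remaining measures of progress, the two members are about the same in the mean share of their change in bond order that the two forming bonds have made, the share of its change in bond order that C5-O9 has made and the synchronicity, all at the transition state.

Where does the step end? On the product side, the reaction energy in electronic energy between the separate, relaxed molecules of the two sides at ωB97M-V/def2-TZVP//B3LYP-D3(BJ)/def2-SVP in the gas phase for the ethyl member, -6.7 kcal/mol, and that for the bromo member, -6.7 kcal/mol, are about the same.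

Finally, for the method that supplied the geometries, the calculation finds that the barrier in electronic energy above the separated molecules at B3LYP-D3(BJ)/def2-SVP in the gas phase for the ethyl member, 11.7 kcal/mol, is lower than that for the bromo member, 12.9 kcal/mol.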